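`Br[C:8]#[N+:1][O-:9].Fc1ccc([C:4](c2ccccc2)=[S:7])cc1`

Which bonds have to be made here, C8-S7 and O9-C4, and what becomes of C8-N1 and S7-C4? The step as drawn is `Br[C:8]#[N+:1][O-:9].Fc1ccc([C:4](c2ccccc2)=[S:7])cc1>>Fc1ccc([C@:4]2(c3ccccc3)[O:9][N:1]=[C:8](Br)[S:7]2)cc1`.

As drawn, from left to right, this step is a 1,3-dipolar cycloaddition of a nitrile oxide to a thiocarbonyl group.

What are the two molecules on the left? In `[O-:9][N+:1]#[C:8]Br`, a bromonitrile oxide, bromine sits on C8, a triple bond joins C8 to N1, and a single bond joins N1 to O9. N1 bears a formal positive charge and O9 a formal negative one. The partner, `Fc1ccc([C:4](=[S:7])c2ccccc2)cc1`, has a double bond between C4 and S7. C4 also bears two aryl rings: a plain phenyl ring and a phenyl ring with fluorine para to C4.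

What is new on the right? The product is `Fc1ccc([C@:4]2(c3ccccc3)[O:9][N:1]=[C:8](Br)[S:7]2)cc1`, and it holds a ring of five atoms, running C4, O9, N1, C8, S7 and closing back on C4. C8-S7 forms and O9-C4 forms: these are the two new bonds.

What is lost? No pair of atoms bonded on the left parts company on the right. S7-C4 drops to a single bond. C8-N1 is drawn triple on the left and double on the right.

What sits at the reacting atoms in the product? C8 bears bromine, with S7 and N1 as its ring neighbours. C4 bears O9, S7 and the two aryl rings, four different groups, and the product is drawn as a single stereoisomer with that centre defined. Neither N1 nor O9 bears a formal charge on the right.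

Reaction energies are differences between the separate, relaxed molecules of the two sides; electronic energies in the gas phase are used throughout; the geometries come from B3LYP-D3(BJ)/def2-SVP and stay the same at both levels.

For this step the calculation gives a reaction energy of -39.0 kcal/mol at B3LYP-D3(BJ)/def2-SVP and of -37.4 kcal/mol at B3LYP-D3(BJ)/def2-TZVP: the reaction energy shifts by +1.6 kcal/mol.

Within the class, over 74 counted steps, the shift has a median of +2.2 kcal/mol, eight of ten from +1.0 kcal/mol to +3.1 kcal/mol; among those counted, this step lies inside that span.

Given a further step of the class, the estimate of the reaction energy at B3LYP-D3(BJ)/def2-TZVP is the value at B3LYP-D3(BJ)/def2-SVP plus 2.2 kcal/mol, allowing 1.2 kcal/mol, as far as that span reaches from the median; it is the shift's spread that the margin measures: how near either level comes to the true value is another matter; in this class the margin exceeds half of the median shift (1.2 kcal/mol against 2.2 kcal/mol): eight of ten counted steps shift the same way, by anything from +1.0 kcal/mol to +3.1 kcal/mol, so the rule gives the direction rather than the size.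

Worked on this step, -39.0 kcal/mol plus 2.2 kcal/mol makes -36.8 kcal/mol, against -37.4 kcal/mol at B3LYP-D3(BJ)/def2-TZVP; the difference, 0.6 kcal/mol, is inside the margin; taken over unchanged, the value at B3LYP-D3(BJ)/def2-SVP would lie 1.6 kcal/mol from the one at B3LYP-D3(BJ)/def2-TZVP. This step's reaction energy is better taken from ωB97M-V/def2-TZVP, which on the same geometries gives -48.7 kcal/mol.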